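Which bonds change in the step `C[C:1]([O:7][CH2:6][C:9](c1ccccc1Cl)=[CH2:2])=[S:3]>>C[C:1](=[O:7])[S:3][CH2:2][C:9](c1ccccc1Cl)=[CH2:6]`, and what barrier does the calculation give for it? In the reactant, C1 carries a methyl group, a double bond to S3 and a single bond to O7. O7 is joined to the methylene carbon C6, and C6 to C9. C9 bears a phenyl ring with a chlorine atom ortho to C9, and a double bond to the terminal methylene carbon C2. The step drawn here, read from left to right, is a concerted [3,3] rearrangement of an O-allylic thiono compound to the S-allylic thiolo compound. S3-C2 forms and O7-C6 breaks. C1-O7 rises to a double bond and S3-C1 drops to a single bond, which leaves C1 as a carbonyl carbon bearing the methyl group and S3. C6-C9 rises to a double bond and C9-C2 drops to a single bond, which makes C6 the terminal methylene carbon and C2 the methylene carbon on sulfur in the product `[CH2:6]=[C:9]([CH2:2][S:3][C:1](C)=[O:7])c1ccccc1Cl`. At the saddle point the reacting atoms C1, S3, C2, C9, C6 and O7 form a ring of six atoms, a chair. The geometries come from B3LYP-D3(BJ)/def2-SVP; the barriers, electronic energies in the gas phase, count from the reactant at its lowest located minimum. Between B3LYP-D3(BJ)/def2-SVP and ωB97M-V/def2-TZVP this step's barrier moves by +4.7 kcal/mol: from 29.0 kcal/mol to 33.7 kcal/mol. The 201 steps of its class computed alike show +5.1 kcal/mol in the median for that change, eight of ten between +4.1 kcal/mol and +5.8 kcal/mol: this step lies inside that span. The barrier at ωB97M-V/def2-TZVP of a next step computed alike is estimated by its barrier at B3LYP-D3(BJ)/def2-SVP with the class's median added, give or take 1.0 kcal/mol: the sum lay that near in eight of ten or more of the steps counted. On this step itself the barrier at B3LYP-D3(BJ)/def2-SVP lies 4.7 kcal/mol from the one at ωB97M-V/def2-TZVP; the median added brings it to 34.1 kcal/mol, 0.4 kcal/mol away: within the allowance. This step is one of the 201 steps counted.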